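`O=[N+]([O-])c1cc[nH:4]c(=[S:7])c1.[OH2:6]`

Student: What happens, bond by bond, when this ring nitrogen and this sulfur exchange a proton through one water molecule?

Tutor: Two bonds have to break, H4-N4 and O6-H6, and two have to form, H4-O6 and S7-H6, in this reaction as drawn: `O=[N+]([O-])c1cc[nH:4]c(=[S:7])c1.[OH2:6]>>O=[N+]([O-])c1cc[n:4]c([SH:7])c1.[OH2:6]`. As drawn, from left to right, this step is a tautomerisation by a 1,3-proton shift over one relay molecule.

Take the labels slowly. The ring on the left has six atoms and carries a nitro group. N4 belongs to that ring and holds H4, and S7 stands on the ring carbon next to N4. The nitro group sits on the ring carbon two atoms along from the carbon that holds S7. The water oxygen O6 holds H6 and one further hydrogen. On the right, N4 holds no hydrogen, S7 holds the former H6, and O6 holds the former H4 in place of H6. So each hydrogen passes between two heavy atoms: H4 from N4 to O6, H6 from O6 to S7. Notice that H4 never reaches S7; the atom that arrives on sulfur comes from the water.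

We need two conventions for the numbers. To begin with, energies are given in electronic energy at B3LYP-D3(BJ)/ma-def2-SVP (with p functions on hydrogen) in a conductor-like polarizable continuum model of water, unless something else is named, and a barrier is counted from the complex of the two partners; the geometries were optimised in that medium too. Also, by bond order is meant the Wiberg bond order in the IAO basis, by charge the IAO charge.

Now go along the path from the reactant end. Watch the two hydrogens H4 and H6 and the four bonds they take part in: 26% into the stretch of the path in which the bonds change, the electronic energy at B3LYP-D3(BJ)/ma-def2-SVP (with p functions on hydrogen) in a conductor-like polarizable continuum model of water stands at 5.2 kcal/mol above the complex of the two partners; H4-O6 is 1.53 Å long (bond order 0.18), S7-H6 is 1.96 Å long (0.19), H4-N4 is 1.07 Å long (0.70), O6-H6 is 1.00 Å long (0.71).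

Where does the transition state lie? The transition state lies at 52% of the stretch of the path in which the bonds change.

How high does it stand? The calculation gives a barrier of 16.4 kcal/mol above the complex of the two partners, in electronic energy at B3LYP-D3(BJ)/ma-def2-SVP (with p functions on hydrogen) in a conductor-like polarizable continuum model of water. Beside it stands a barrier of 16.9 kcal/mol above the complex of the two partners, in electronic energy at ωB97M-V/def2-TZVP//B3LYP-D3(BJ)/ma-def2-SVP (with p functions on hydrogen) in a conductor-like polarizable continuum model of water.

How far have the four bonds come at that point? The four forming and breaking bonds have made 63% of their change in bond order at the transition state, on average: by that measure (under 40% early, over 60% late) it is late; where it lies on the way, in per cent of the stretch, is another measure.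

Which has come further there, H4-N4 or S7-H6? H4-N4 is further along than S7-H6 at the transition state.

Do the two bonds at H4 change together or one after the other? Along the path H4-O6 and H4-N4 change together: H4-O6 has made half of its change by 39% of the stretch of the path in which the bonds change, and H4-N4 has made half of its change by 39% of that stretch.

And where along the stretch do the two bonds at H6 make their change? S7-H6 has made half of its change by 53% of that stretch, and O6-H6 has made half of its change by 53% of that stretch.

The path has a single stage.

Then look once more at N4, O6 and S7, the three heavy atoms that pass the hydrogens along: 93% into the stretch of the path in which the bonds change, the electronic energy at B3LYP-D3(BJ)/ma-def2-SVP (with p functions on hydrogen) in a conductor-like polarizable continuum model of water stands at 10.3 kcal/mol above the complex of the two partners; H4-O6 is 1.00 Å long (bond order 0.73), S7-H6 is 1.38 Å long (0.86), H4-N4 is 1.75 Å long (0.15), O6-H6 is 1.77 Å long (0.10). The step as a whole comes with a 9.0 kcal/mol reaction energy between the minima at the two ends of the path, in electronic energy at B3LYP-D3(BJ)/ma-def2-SVP (with p functions on hydrogen) in a conductor-like polarizable continuum model of water.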